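A: Here is the step as drawn: `CCOC(=O)[C:8]1=[CH:7][CH:3]=[CH:2][CH2:4][S:9]1>>CCOC(=O)[C:8](/[CH:7]=[CH:3]\[CH:2]=[CH2:4])=[S:9]`. Start with the ring on the left, which has six atoms. The ester group sits on C8, and C8 is bonded to S9. The other neighbour of S9 is C4, a methylene carbon. C8 also carries a double bond to C7, and C3 carries a double bond to C2.

B: And on the right?

A: On the right the chain ends in a methylene group at C4, and S9 stands as a thiocarbonyl sulfur on C8, next to the ester group.

B: Which bonds change, then?

A: S9-C4 breaks. S9-C8 rises to a double bond, C4-C2 rises to a double bond and C3-C7 rises to a double bond. C2-C3 drops to a single bond and C7-C8 drops to a single bond. As drawn, from left to right, this step is a six-electron ring opening of a 2H-thiopyran, in which the bond from sulfur to the saturated ring carbon breaks, to an open-chain thiocarbonyl compound with a cis middle double bond.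

B: What would one expect from the structures alone, with no calculation at hand?

A: The forecaster reasoned that the pi system should reorganize in phase with the bond cleavage. It concluded that the path should cross a single transition state in one stage, with no intermediate and no shoulder.

B: And the position of that transition state?

A: The forecaster judged a carbon-sulfur double bond to be a poor pi bond, so it expected the opening to run uphill. It reasoned that an uphill step should have a late transition state.

B: The height?

A: The forecaster reasoned that the sulfur-carbon sigma bond should be weaker than a carbon-oxygen bond and should help the barrier, but it reasoned that the uphill balance should push the barrier up.

B: Then let us follow the path. What conventions apply?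

A: Unless the sentence names something else, read every energy as electronic energy at B3LYP-D3(BJ)/def2-SVP in the gas phase and every barrier as measured from the minimum at the reactant end of the path. Bond orders are Wiberg bond orders in the IAO basis. The bond to watch is S9-C4. With S9-C4 in view, once 24% of the stretch of the path in which the bonds change lies behind, the electronic energy at B3LYP-D3(BJ)/def2-SVP in the gas phase has come to 17.4 kcal/mol above the minimum at the reactant end of the path; S9-C4 measures 2.17 Å (bond order 0.83).

B: How far along does S9-C4 reach the middle of its change?

A: S9-C4 has made half of its change by 52% of the stretch of the path in which the bonds change.

B: Where does the transition state lie?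

A: The transition state comes at 72% of that stretch. For S9-C4 again, once 72% of the stretch of the path in which the bonds change lies behind, the electronic energy at B3LYP-D3(BJ)/def2-SVP in the gas phase has come to 28.5 kcal/mol above the minimum at the reactant end of the path; S9-C4 measures 2.64 Å (bond order 0.30). The point at 72% of that stretch is not the path's end: its energy stands 3.7 kcal/mol above the minimum at the product end of the path. The calculation gives a reaction energy that comes to 24.8 kcal/mol in electronic energy between the minima at the two ends of the path at B3LYP-D3(BJ)/def2-SVP in the gas phase.

B: How high is the barrier?

A: The calculation sets a 35.7 kcal/mol barrier in electronic energy above the minimum at the reactant end of the path at ωB97M-V/def2-TZVP//B3LYP-D3(BJ)/def2-SVP in the gas phase beside a 28.5 kcal/mol barrier in electronic energy above the minimum at the reactant end of the path at B3LYP-D3(BJ)/def2-SVP in the gas phase. The blind forecast of 30.0 kcal/mol for the barrier in electronic energy above the minimum at the reactant end of the path at B3LYP-D3(BJ)/def2-SVP in the gas phase lies 1.5 kcal/mol over the calculated value and counts as a hit.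

B: And the place of the transition state?

A: The blind forecast that the transition state would be late holds: at the transition state the breaking bond stands at 76% of its change in bond order; under 40% counts as early and over 60% as late, so it is late; the per cent of the stretch measures something else, the place on the way.

B: The shape of the path?

A: The blind forecast that the path would run in one stage holds: the path runs in one stage.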